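Which bonds change when this four-membered ring opens, and how high is the barrier of the step?

Let us take it slowly, and begin with the groups that sit on the reacting atoms in the reaction as drawn, `CC1(O)C[C:2](C)(N)[C:5]1(C)[OH:3]>>CC(O)(C[CH:2](C)N)[C:5](C)=[O:3]`.

Its class: steps of two public data sets, computed anew, in which bonds between the same elements form, break and change their order in the same pattern.

The reactant is a cyclobutane ring, and all of its interest lies in two neighbouring ring atoms, C2 and C5. C2 bears a methyl group and an amino group. C5 bears a methyl group and a hydroxyl group, whose oxygen is O3 and whose hydrogen is H3. Neither C2 nor C5 carries a hydrogen in the reactant. The remaining two ring atoms are a methylene carbon, attached to C2, and a carbon attached to C5 that bears a methyl group and a hydroxyl group of its own. That second hydroxyl group has no label, and it stands unchanged on both sides of the arrow.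

Now read across the arrow, one bond at a time. The ring bond C2-C5 breaks, and this opens the ring. The O3-H3 bond breaks as well. The C2-H3 bond forms, which places the hydrogen of the labelled hydroxyl group on the carbon that was the ring neighbour of C5. The C5-O3 bond rises to a double bond. That makes two bonds broken, one bond formed and one bond raised in order.

The product is an open chain with two new features: a ketone at C5, and a hydrogen on C2 beside its methyl and amino groups.

At the saddle point the reacting atoms C2, C5, O3 and H3 form a ring of four atoms.

Gas phase, electronic energies, barriers from the minimum at the reactant end of the path; the geometries come from B3LYP-D3(BJ)/def2-SVP.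

This step's barrier is 72.0 kcal/mol at B3LYP/def2-SVP and 72.0 kcal/mol at B3LYP-D3(BJ)/def2-SVP: it moves by 0.0 kcal/mol.

Of its class 194 steps are computed alike: for them that move has a median of 0.0 kcal/mol, and eight of ten lie between -0.4 kcal/mol and +0.4 kcal/mol: this step lies inside that span.

The class's median move, 0.0 kcal/mol, is small: what counts on a next step of this class computed alike is the allowance: the barrier at B3LYP/def2-SVP with the median added came within 0.4 kcal/mol of the barrier at B3LYP-D3(BJ)/def2-SVP in eight of ten or more of these steps.

On this step itself 72.0 kcal/mol with the median added gives 72.0 kcal/mol, 0.0 kcal/mol from the 72.0 kcal/mol at B3LYP-D3(BJ)/def2-SVP: within that allowance; with nothing added the two barriers lie 0.0 kcal/mol apart; this step is one of the 194 steps counted.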